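We have two bonds to look at in `C[C@@H]1[C@@H]([Si](C)(C)C)[C@@H:9]2[CH:4]=[N:2][C@H:6]1[N:5]=[N:8]2>>C[C@@H]1[C@@H]([Si](C)(C)C)[CH:9]=[CH:4][N:2]=[CH:6]1.[N:8]#[N:5]`: C9-N8 and N5-C6, and both of them break. No new link appears between atoms that start apart. N5 and N8 leave as `N#N`. In the ring that stays behind, C9-C4 rises to a double bond, C6-N2 rises to a double bond, and N2-C4 drops to a single bond. The organic product, `C[C@H]1C=NC=C[C@@H]1[Si](C)(C)C`, is a six-membered ring with one nitrogen, and it still carries the methyl and trimethylsilyl groups. As drawn, from left to right, this step is a retro-Diels-Alder loss of dinitrogen from the bicyclic adduct of an azine and an alkene.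

How high is the saddle point between these two ends? And when we write down one number for it, which number do we mean? Before we put any energy on the board, we fix our convention: what follows is electronic energy at ωB97M-V/def2-TZVP on geometries from B3LYP-D3(BJ)/def2-SVP in the gas phase wherever nothing else is named, with each barrier counted from the reactant at its lowest located minimum.

We begin with the bare electronic energy, where the calculation finds a barrier of 12.8 kcal/mol in electronic energy above the reactant at its lowest located minimum at ωB97M-V/def2-TZVP//B3LYP-D3(BJ)/def2-SVP in the gas phase. Now we bring in the vibrations, and the board gets a barrier of 10.8 kcal/mol in electronic energy with zero-point energy above the reactant at its lowest located minimum at ωB97M-V/def2-TZVP//B3LYP-D3(BJ)/def2-SVP in the gas phase. Beside it we can note the shift at the level of the geometries: going from electronic energy to electronic energy with zero-point energy at B3LYP-D3(BJ)/def2-SVP in the gas phase lowers the barrier, counted from the reactant at its lowest located minimum, by 2.0 kcal/mol. Next comes enthalpy, and we write down a barrier of 11.0 kcal/mol in enthalpy above the reactant at its lowest located minimum at ωB97M-V/def2-TZVP//B3LYP-D3(BJ)/def2-SVP in the gas phase. For free energy, our line reads as a barrier of 10.6 kcal/mol in free energy (harmonic, 1 atm) above the reactant at its lowest located minimum at ωB97M-V/def2-TZVP//B3LYP-D3(BJ)/def2-SVP in the gas phase. Again we note the shift: going from electronic energy to free energy (harmonic, 1 atm) at B3LYP-D3(BJ)/def2-SVP in the gas phase lowers the barrier, counted from the reactant at its lowest located minimum, by 2.2 kcal/mol.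

What about the soft vibrations? The treatment of low modes after Grimme gives each vibration an entropy between that of a harmonic oscillator and that of a free rotor, nearer the rotor the softer the vibration, while zero-point energy and enthalpy stay harmonic. With that treatment we have a barrier of 10.6 kcal/mol in free energy (low modes after Grimme, 1 atm) above the reactant at its lowest located minimum at ωB97M-V/def2-TZVP//B3LYP-D3(BJ)/def2-SVP in the gas phase. Then we change the standard state, and the harmonic line becomes a barrier of 10.6 kcal/mol in free energy (harmonic, 1 M) above the reactant at its lowest located minimum at ωB97M-V/def2-TZVP//B3LYP-D3(BJ)/def2-SVP in the gas phase. With both changes in place, we arrive at a barrier of 10.6 kcal/mol in free energy (low modes after Grimme, 1 M) above the reactant at its lowest located minimum at ωB97M-V/def2-TZVP//B3LYP-D3(BJ)/def2-SVP in the gas phase.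

Now we hold the geometries still and swap the method. The barrier in electronic energy above the reactant at its lowest located minimum in the gas phase, always with the saddle point and the minima on both sides as optimised at B3LYP-D3(BJ)/def2-SVP, comes to 9.4 kcal/mol at B3LYP-D3(BJ)/def2-SVP, 9.2 kcal/mol at B3LYP-D3(BJ)/6-31G(d), 12.2 kcal/mol at M06-2X/6-31G(d), 13.2 kcal/mol at ωB97X-D/def2-TZVP and 12.8 kcal/mol at ωB97M-V/def2-TZVP. Each of the other methods can then be set against the one that made the geometries. Set against B3LYP-D3(BJ)/def2-SVP, B3LYP-D3(BJ)/6-31G(d)//B3LYP-D3(BJ)/def2-SVP moves the barrier, counted from the reactant at its lowest located minimum, by 0.2 kcal/mol, which counts as about the same, both in electronic energy in the gas phase. Set against B3LYP-D3(BJ)/def2-SVP, M06-2X/6-31G(d)//B3LYP-D3(BJ)/def2-SVP raises the barrier, counted from the reactant at its lowest located minimum, by 2.8 kcal/mol, both in electronic energy in the gas phase. Set against B3LYP-D3(BJ)/def2-SVP, ωB97X-D/def2-TZVP//B3LYP-D3(BJ)/def2-SVP raises the barrier, counted from the reactant at its lowest located minimum, by 3.8 kcal/mol, both in electronic energy in the gas phase.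

Last, we surround the molecule with a continuum. Going from the gas phase to a conductor-like polarizable continuum model of acetonitrile at B3LYP-D3(BJ)/def2-SVP, in electronic energy, raises the barrier, counted from the reactant at its lowest located minimum, by 1.9 kcal/mol. A second model of that solvent and then a second solvent complete the row. Going from the gas phase to the SMD (solvation model based on density) continuum model of acetonitrile at B3LYP-D3(BJ)/def2-SVP, in electronic energy, raises the barrier, counted from the reactant at its lowest located minimum, by 2.3 kcal/mol. Going from the gas phase to the SMD (solvation model based on density) continuum model of toluene at B3LYP-D3(BJ)/def2-SVP, in electronic energy, raises the barrier, counted from the reactant at its lowest located minimum, by 1.1 kcal/mol.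

Where does the step lead? The step has a -30.6 kcal/mol reaction energy in electronic energy between the minima at the two ends of the path at B3LYP-D3(BJ)/def2-SVP in the gas phase. The path ends with a -33.0 kcal/mol reaction energy in electronic energy between the minima at the two ends of the path at ωB97M-V/def2-TZVP//B3LYP-D3(BJ)/def2-SVP in the gas phase.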